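A: Start with what is drawn. The reactant `N[c:9]1[o:2][n:8][cH:6][cH:5]1` is a five-membered ring. C9 carries the amino group and is bonded to the ring oxygen O2 and to C5. C5 carries H5 and is bonded to C6, which carries its own hydrogen and is bonded to N8. N8 and O2 are bonded to each other.

B: And the product?

A: The open chain `N[CH:9]=[C:5]=[CH:6][N:8]=[O:2]`. The amino group is still on C9 at one end, and N8 with O2 makes the nitroso group at the other end. C9-O2 breaks, which opens the ring. C5-H5 breaks and C9-H5 forms, so the hydrogen moves from one ring carbon to its neighbour.

B: What would one expect from the structures alone?

A: A forecaster who saw only the structures reasoned that the amino nitrogen would support C9 by lone-pair donation once the oxygen had left. It therefore expected the ring to open and the hydrogen shift to come as a second event on the same path. The forecaster reasoned that H5 would be drawn onto a carbon short of electrons, so that C5-H5 should lengthen while C9-H5 would still be weak. The forecaster judged that the open-chain product would lie high in energy, so the transition state should be late. It also expected the opening of the ring and the hydrogen migration to cost a great deal of energy.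

B: Then walk the path. Conventions, please.

A: For the energies, the level is B3LYP-D3(BJ)/def2-SVP in the gas phase and the energies are given in electronic energy, unless something else is named; a barrier is counted from the minimum at the reactant end of the path. For the bonds, bond orders are Wiberg bond orders in the IAO basis.

B: Where do H5 and O2 stand near the start of the stretch?

A: The calculation places them like this: 4% into the stretch of the path in which the bonds change, the electronic energy at B3LYP-D3(BJ)/def2-SVP in the gas phase stands at 55.1 kcal/mol above the minimum at the reactant end of the path; C9-H5 is 1.67 Å long (bond order 0.08), C5-H5 is 1.15 Å long (0.84), C9-O2 is 1.37 Å long (1.11).

B: Next I would look at the same three bonds around the middle, with an eye on the ring oxygen.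

A: In the calculation, 51% into that stretch the energy stands at 83.4 kcal/mol; C9-H5 is 1.12 Å long (bond order 0.85), C5-H5 is 1.98 Å long (0.05), C9-O2 is 1.60 Å long (0.66).

B: Where between those points is the top?

A: According to the calculation, the transition state lies at 30% of the stretch of the path in which the bonds change. On its character: the blind forecast that the transition state would be late does not hold: judged by how far the bond changes have come, the transition state is central.

B: Which changes earlier, the ring opening or the hydrogen's arrival?

A: The calculation finds that along the path C9-H5 changes before C9-O2. Likewise, along the path C5-H5 changes before C9-O2. So the forecast that the ring would open before the hydrogen shift does not hold.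

B: Does the path then show separate events?

A: On that question, the blind forecast that the path would run in two stages does not hold: the path has a single stage.

B: And the two bonds to H5 against each other?

A: On that sequence, the forecast that C5-H5 would change before C9-H5 along the path stays open: the calculation does not settle it.

B: How high is the climb?

A: The calculation gives an 86.3 kcal/mol barrier in electronic energy above the minimum at the reactant end of the path at B3LYP-D3(BJ)/def2-SVP in the gas phase. On the same geometries it gives an 82.7 kcal/mol barrier in electronic energy above the minimum at the reactant end of the path at ωB97M-V/def2-TZVP//B3LYP-D3(BJ)/def2-SVP in the gas phase.

B: And the estimate made beforehand?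

A: For the height, the blind forecast of 72.0 kcal/mol for the barrier in electronic energy above the minimum at the reactant end of the path at B3LYP-D3(BJ)/def2-SVP in the gas phase came out 14.3 kcal/mol too low.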